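Look at the board and start with what is drawn: `[H]/N=C(/N)[CH:3]=[O:2].C=[C:9](C)[O:1]C>>[H]/N=C(/N)[CH:3]([O:2][C:9](=C)C)[O:1]C`. On the left stand two molecules, and you can take them one at a time. In `[H]/N=C(/N)[CH:3]=[O:2]` the carbon C3 carries one hydrogen and a double bond to the oxygen O2. Next to C3 sits a carbon with two nitrogens on it, one joined by a double bond and one by a single bond. What about the other molecule? In `C=[C:9](C)[O:1]C` the carbon C9 carries a methyl group, a methylene end through a double bond, and the oxygen O1, and O1 bears a second methyl group. Now compare the right-hand side, `[H]/N=C(/N)[CH:3]([O:2][C:9](=C)C)[O:1]C`. There C3 holds both oxygens, O1 with its methyl group and O2, and O2 is joined to C9, which has kept its methyl group and its methylene end. You can now list the changes yourself. O1-C3 forms, C9-O2 forms, C9-O1 breaks, and C3-O2 drops to a single bond. The transition state has the reacting atoms C3, O2, C9 and O1 in a ring of four atoms.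

What should you expect from the structures alone? The forecaster judged C3 to be the best acceptor in the system. It reasoned that the neighbouring carbon with its two nitrogens would soften C3 somewhat. The forecaster mistakenly judged O1 to be the best donor, though the doubly bonded nitrogen is a better one. It pictured O1 reaching toward C3 as the opening move. As that contact tightened, the C9-O1 bond should loosen. The forecaster reasoned that alkoxide character at C3 would make O2 more basic. O2 would then swing onto C9. It assumed that the methyl group on C9 would help C9 carry transient cationic character. It concluded that O1-C3 would change before C9-O2. And how hard should all this be? The forecaster argued that a cyclic arrangement of this size with no metal would be poorly matched in its orbitals. It expected a high barrier. It thought that the polar character of the process would relieve that barrier somewhat. It expected a single continuous stage. It also expected the transition state to lie near the middle of the path.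

What does the calculation make of this? Two conventions come first. Unless something else is named, an energy here is an electronic energy at B3LYP-D3(BJ)/def2-SVP in the gas phase, and a barrier is counted from the complex of the two partners. By bond order is meant the Wiberg bond order in the IAO basis.

Now walk along the path from the reactant end. Which bonds should you watch on the way? Watch O1-C3, C9-O2 and C9-O1. Put your eye on those ring atoms: at 2% of the stretch of the path in which the bonds change the electronic energy at B3LYP-D3(BJ)/def2-SVP in the gas phase is 9.1 kcal/mol above the complex of the two partners, with O1-C3 at 2.22 Å (bond order 0.10), C9-O2 at 2.61 Å (0.01), C9-O1 at 1.38 Å (0.99).

Where does the top of the climb lie? The transition state comes at 65% of the stretch of the path in which the bonds change. And how high is that top? The climb comes out as a barrier in electronic energy above the complex of the two partners at B3LYP-D3(BJ)/def2-SVP in the gas phase that comes to 57.8 kcal/mol. Right beside it stands a barrier in electronic energy above the complex of the two partners at ωB97M-V/def2-TZVP//B3LYP-D3(BJ)/def2-SVP in the gas phase that comes to 56.6 kcal/mol. On the height: the blind forecast of 40.0 kcal/mol for the barrier in electronic energy above the complex of the two partners at B3LYP-D3(BJ)/def2-SVP in the gas phase came out 17.8 kcal/mol too low. As to its place on the path, the blind forecast that the transition state would be central holds: judged by how far the bond changes have come, the transition state is central. The forecast that the path would run in one stage holds: the path runs in one stage.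

Do the bonds change together or one after the other? O1-C3 reaches half of its change at 46% of the stretch of the path in which the bonds change, and C9-O2 reaches half of its change at 69% of that stretch. O1-C3 is further along than C9-O2 at the transition state. For the sequence, the blind forecast that O1-C3 would change before C9-O2 along the path has the numbers leaning in its favour: they put O1-C3 ahead, though not by enough on every measure for a firm call.

What do you find past the top? Look at the same three bonds again: at 76% of the stretch of the path in which the bonds change the electronic energy at B3LYP-D3(BJ)/def2-SVP in the gas phase is 52.4 kcal/mol above the complex of the two partners, with O1-C3 at 1.47 Å (bond order 0.85), C9-O2 at 1.77 Å (0.63), C9-O1 at 1.86 Å (0.31). At 76% of that stretch the path is not yet at its end: the energy there lies 56.2 kcal/mol above the minimum at the product end of the path. The calculation finds a reaction energy of -3.8 kcal/mol in electronic energy between the minima at the two ends of the path at B3LYP-D3(BJ)/def2-SVP in the gas phase.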